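A: Take `C[S@:6](=[O:1])[C:2](C)(CCC1CC1)[CH3:4]`. S6 carries a methyl group and O1, and its third neighbour is C2. C2 is a quaternary carbon with a methyl group, the methyl carbon C4, which holds H4, and a two-carbon chain that ends in a cyclopropane ring.

B: And the step as drawn?

A: It is `C[S@:6](=[O:1])[C:2](C)(CCC1CC1)[CH3:4]>>C[S:6][OH:1].C[C:2](CCC1CC1)=[CH2:4]`. H4-O1 forms, H4-C4 and C2-S6 break, S6-O1 drops to a single bond, and C4-C2 rises to a double bond.

The step drawn here, read from left to right, is a sulfoxide syn elimination.

B: Where do the structures come from?

A: The saddle point and the minima on both sides were optimised at B3LYP-D3(BJ)/def2-SVP in gas phase. Every other level is a single point on those geometries.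

B: How far does the barrier differ from level to level? And what happens to the reaction energy?

A: One level at a time. What follows is electronic energy at B3LYP-D3(BJ)/def2-SVP in the gas phase, with each barrier counted from the reactant at its lowest located minimum, wherever nothing else is named. Begin with PBE0-D3(BJ)/def2-SVP: in electronic energy in the gas phase, the change from B3LYP-D3(BJ)/def2-SVP to PBE0-D3(BJ)/def2-SVP//B3LYP-D3(BJ)/def2-SVP raises the barrier, counted from the reactant at its lowest located minimum, by 2.7 kcal/mol.

B: The next functional?

A: Here in electronic energy in the gas phase, the change from B3LYP-D3(BJ)/def2-SVP to ωB97X-D/def2-SVP//B3LYP-D3(BJ)/def2-SVP raises the barrier, counted from the reactant at its lowest located minimum, by 5.6 kcal/mol.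

B: And the same functional in the other basis set?

A: There in electronic energy in the gas phase, the change from B3LYP-D3(BJ)/def2-SVP to ωB97X-D/def2-TZVP//B3LYP-D3(BJ)/def2-SVP raises the barrier, counted from the reactant at its lowest located minimum, by 12.3 kcal/mol.

B: Which levels remain?

A: Two. For M06-2X/def2-TZVP, in electronic energy in the gas phase, the change from B3LYP-D3(BJ)/def2-SVP to M06-2X/def2-TZVP//B3LYP-D3(BJ)/def2-SVP raises the barrier, counted from the reactant at its lowest located minimum, by 11.4 kcal/mol. For ωB97M-V/def2-TZVP, in electronic energy in the gas phase, the change from B3LYP-D3(BJ)/def2-SVP to ωB97M-V/def2-TZVP//B3LYP-D3(BJ)/def2-SVP raises the barrier, counted from the reactant at its lowest located minimum, by 12.6 kcal/mol.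

B: Now the barriers themselves, in that order. What is the starting value?

A: The calculation finds a 21.8 kcal/mol barrier at B3LYP-D3(BJ)/def2-SVP in the gas phase, in electronic energy, above the reactant at its lowest located minimum. The first single point carries a 24.5 kcal/mol barrier at PBE0-D3(BJ)/def2-SVP//B3LYP-D3(BJ)/def2-SVP in the gas phase, in electronic energy, above the reactant at its lowest located minimum. Next stands a 27.4 kcal/mol barrier at ωB97X-D/def2-SVP//B3LYP-D3(BJ)/def2-SVP in the gas phase, in electronic energy, above the reactant at its lowest located minimum. The same functional in the other basis set has a 34.1 kcal/mol barrier at ωB97X-D/def2-TZVP//B3LYP-D3(BJ)/def2-SVP in the gas phase, in electronic energy, above the reactant at its lowest located minimum. Then comes a 33.2 kcal/mol barrier at M06-2X/def2-TZVP//B3LYP-D3(BJ)/def2-SVP in the gas phase, in electronic energy, above the reactant at its lowest located minimum. The list closes with a 34.4 kcal/mol barrier at ωB97M-V/def2-TZVP//B3LYP-D3(BJ)/def2-SVP in the gas phase, in electronic energy, above the reactant at its lowest located minimum.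

B: And the reaction energies, in the same order?

A: The step opens with a 12.3 kcal/mol reaction energy at B3LYP-D3(BJ)/def2-SVP in the gas phase, in electronic energy, between the separate, relaxed molecules of the two sides, and next to it stands a 17.0 kcal/mol reaction energy at PBE0-D3(BJ)/def2-SVP//B3LYP-D3(BJ)/def2-SVP in the gas phase, in electronic energy, between the separate, relaxed molecules of the two sides. The pair on the one functional has a 12.3 kcal/mol reaction energy at ωB97X-D/def2-SVP//B3LYP-D3(BJ)/def2-SVP in the gas phase, in electronic energy, between the separate, relaxed molecules of the two sides and an 18.8 kcal/mol reaction energy at ωB97X-D/def2-TZVP//B3LYP-D3(BJ)/def2-SVP in the gas phase, in electronic energy, between the separate, relaxed molecules of the two sides. The remaining levels give a 17.0 kcal/mol reaction energy at M06-2X/def2-TZVP//B3LYP-D3(BJ)/def2-SVP in the gas phase, in electronic energy, between the separate, relaxed molecules of the two sides and an 18.7 kcal/mol reaction energy at ωB97M-V/def2-TZVP//B3LYP-D3(BJ)/def2-SVP in the gas phase, in electronic energy, between the separate, relaxed molecules of the two sides.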